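A: The forecaster could see the structures, the bonds that change and what was asked, and it saw no number of the calculation. The step as drawn is `c1n2C[C@@H](COc2nc1[N+](=O)[O-])[N:3](CCC[CH2:4][Br:5])[C@H](c1ccc(cc1)OC(F)(F)F)C(N)=O>>c12OC[C@H](Cn1cc(n2)[N+]([O-])=O)[N+:3]1(CCC[CH2:4]1)[C@H](c1ccc(cc1)OC(F)(F)F)C(=O)N.[Br-:5]`

B: What is this step?

A: The step is a displacement of bromide by an amine of the same chain, which closes a ring.

B: What can be read off the drawing?

A: N3 carries three carbon substituents: a carbon bearing the primary amide and the trifluoromethoxy aryl ring, a carbon of the nitro-bearing fused ring system, and the butyl chain that holds Br5 on C4. N3-C4 forms and C4-Br5 breaks. The product has a five-membered ring around a positive nitrogen, and bromide stands apart as the anion.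

B: How did the forecaster reason toward a barrier?

A: The forecaster reasoned that two neutral centres become a cation and an anion in the gas phase. That separation of charge should make the step costly. The forecaster judged N3 a poor nucleophile between two branched secondary carbons. Its lone pair should be weakened by the pull of the amide group, the aryl ring and the fused ring.

B: Does anything pull the other way?

A: The tether should spare the step much of the cost of bringing the partners together. C4 should help as a primary carbon. The forecaster expected the amide hydrogens to reach toward Br5 and offset part of the charge separation.

B: And the geometry it pictured?

A: The forecaster expected the charge separation to make the transition state late. It pictured C4-Br5 strongly stretched and N3-C4 fairly advanced.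

B: Now the calculation.

A: The source of both geometries and energies is the neural network potential OrbMol v2. Numbers mean gas-phase free energy (298 K and 1 atm, low modes after Grimme), counted from the starting minimum. This step has a barrier that comes to 34.4 kcal/mol. The blind forecast of 27.0 kcal/mol for the barrier ended up 7.4 kcal/mol too low. The barrier rests on a single starting conformer.

B: And the balance of the two sides?

A: The step carries a 4.4 kcal/mol reaction energy between the two end minima, with the products still together as an ion pair.

B: What about the two bonds at the transition state?

A: GFN2-xTB yielded the Wiberg bond orders. The saddle point shows a bond order of 0.38 for N3-C4 at the saddle point and a bond order of 0.51 for C4-Br5.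

B: Then the distances, beginning with the forming bond.

A: The optimised product has an N3-C4 separation of 1.53 Å in the path's last minimum. The saddle point has N3-C4 at 1.94 Å at the transition state. The guess of 2.05 Å for N3-C4 lay 0.11 Å too long.

B: And the bond to bromine?

A: The optimised reactant has a C4-Br5 separation of 1.95 Å at the path's reactant end, and the saddle point has C4-Br5 of length 2.56 Å in the transition structure. The guess of 2.60 Å for C4-Br5 lay 0.04 Å too long. The potential aims to copy ωB97M-V in def2-TZVPD. The reaction energy is uphill only because nothing solvates the ions in the gas phase: in a polar solvent such a ring closure runs downhill, to the ammonium salt.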